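Exam question: follow the step `COC(=O)C[C:7](C)([CH3:4])[S@:6](C)=[O:8]>>COC(=O)C[C:7](C)=[CH2:4].C[S:6][OH:8]` along its path, from the reactant end to the product end, and state how high it climbs and how its bonds change.

Answer: H4-O8 has to form, and H4-C4 and C7-S6 have to break. In the reactant `COC(=O)C[C:7](C)([CH3:4])[S@:6](C)=[O:8]`, C7 carries four groups: S6, the methyl carbon C4, a second methyl group and a methylene group joined to the ester group. S6 carries C7, O8 and a methyl group of its own, and H4 is one of the hydrogens on C4. The hydrogen H4 must therefore travel from C4 to O8, while S6 parts from C7. On the product side, C4-C7 rises to a double bond in `[CH2:4]=[C:7](C)CC(=O)OC`, and the ester group stays on its methylene group. In `C[S:6][OH:8]`, S6-O8 has dropped to a single bond, S6 keeps its methyl group and O8 carries the former H4. None of the bonds that change lies in the ester group. As drawn, from left to right, this step is a sulfoxide syn elimination.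

Energies and bond orders come in next. What follows is electronic energy at B3LYP-D3(BJ)/def2-SVP in the gas phase, with each barrier counted from the minimum at the reactant end of the path, wherever nothing else is named. Likewise, the bond orders are of Wiberg's kind, in the IAO basis. The bonds to watch are H4-O8, H4-C4 and C7-S6. In the calculation, at 23% of the stretch of the path in which the bonds change, the electronic energy at B3LYP-D3(BJ)/def2-SVP in the gas phase is 10.9 kcal/mol above the minimum at the reactant end of the path, with H4-O8 at 1.87 Å (bond order 0.07), H4-C4 at 1.11 Å (0.87), C7-S6 at 2.21 Å (0.65).

Where does the transition state lie? The transition state is reached at 57% of the stretch of the path in which the bonds change. How far have the three bonds changed there? At the transition state the three forming and breaking bonds stand, on average, at 51% of their change in bond order; under 40% counts as early and over 60% as late, so it is central; the per cent of the stretch measures something else, the place on the way. How high does the path stand at that point? The climb comes out as a barrier of 22.2 kcal/mol in electronic energy above the minimum at the reactant end of the path at B3LYP-D3(BJ)/def2-SVP in the gas phase, set beside a barrier of 34.7 kcal/mol in electronic energy above the minimum at the reactant end of the path at ωB97M-V/def2-TZVP//B3LYP-D3(BJ)/def2-SVP in the gas phase.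

H4 is the atom shared by two of the changing bonds. Do H4-C4 and H4-O8 change together, or one after the other? Along the path H4-C4 and H4-O8 change together. And at the transition state, which of these two has come further? At the transition state, H4-C4 and H4-O8 are about equally far along. The path runs in one stage.

On the product side of the transition state, look again at H4-O8, H4-C4 and C7-S6. There, at 97% of the stretch of the path in which the bonds change, the electronic energy at B3LYP-D3(BJ)/def2-SVP in the gas phase is 8.5 kcal/mol above the minimum at the reactant end of the path, with H4-O8 at 0.99 Å (bond order 0.78), H4-C4 at 1.89 Å (0.08), C7-S6 at 2.85 Å (0.06). From the point at 97% of that stretch the energy has 5.4 kcal/mol yet to fall to the minimum at the product end of the path. The step has a 3.1 kcal/mol reaction energy in electronic energy between the minima at the two ends of the path at B3LYP-D3(BJ)/def2-SVP in the gas phase. A basis as small as def2-SVP describes oxidised sulfur poorly. This step's reaction energy is better taken from ωB97M-V/def2-TZVP, which on the same geometries gives +11.4 kcal/mol.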